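Student: What happens to each atom of this ether when it rearranges?

Tutor: Read the groups at the reacting atoms straight off the drawing: `COC(=O)c1ccc(/[CH:9]=[CH:8]\[O:4][CH2:5][C:7]#[CH:3])cc1>>COC(=O)c1ccc([C@H:9]([CH:3]=[C:7]=[CH2:5])[CH:8]=[O:4])cc1`. As drawn, from left to right, this step is a propargyl Claisen-type [3,3]-sigmatropic rearrangement to an allene. On the left of the arrow, C9 carries one hydrogen and a benzene ring, and that ring holds a methyl ester group at the position opposite C9. C9 is double-bonded to C8, which carries one hydrogen and the ether oxygen O4. O4 links on to C5, a methylene carbon, and C5 is joined to C7. C7 is triply bonded to C3, the terminal alkyne carbon, which carries one hydrogen. Follow the chain and you meet six atoms in a row: C9, C8, O4, C5, C7, C3. The two ends of that chain, C9 and C3, carry no bond to each other on the left of the arrow.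

Now take the changes one at a time. One bond forms: C9-C3 joins the ends of the chain. One bond breaks: O4-C5 is lost, and with it the ether link. Four further bonds change their order. C8-O4 rises to a double bond. C5-C7 rises to a double bond. C9-C8 drops to a single bond. C7-C3 drops from a triple to a double bond. At the saddle point the reacting atoms form a ring of six atoms.

New in the product are an aldehyde group, in which C8 bears O4 and its hydrogen, and an allene running through C3, C7 and C5, with a methylene end at C5. C9 now bears its hydrogen, the benzene ring, C8 and C3, and it is drawn as a stereocentre. The benzene ring and the ester group stand unchanged on both sides of the arrow.

Both barriers count from the reactant at its lowest located minimum, at B3LYP-D3(BJ)/def2-SVP, with geometries and harmonic frequencies of that level, as an ideal gas at 298.15 K and 1 atm; in this class one molecule passes through the saddle point. Added here are the changes in zero-point energy and thermal enthalpy and the entropy term, which is minus the temperature times the change in entropy. 27.9 kcal/mol in electronic energy, 28.2 kcal/mol in free energy: a correction of +0.3 kcal/mol. By itself the entropy term is +2.7 kcal/mol: on one molecule's way to the saddle point, translation and nearly all rotation stay as they were. 177 reactions of the class are counted: their median correction is -0.6 kcal/mol, and four of five run from -1.4 kcal/mol to +0.5 kcal/mol; here it lies inside that range. What to try on a further reaction of the class: take off 0.6 kcal/mol, allow a margin of 1.1 kcal/mol; at least four cases in five stayed inside that. 27.9 kcal/mol less 0.6 kcal/mol leaves 27.3 kcal/mol; computed: 28.2 kcal/mol; the gap, 0.9 kcal/mol, lies inside the margin.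

How often such an estimate holds was counted on some computed cases of the class; for further cases it may hold less often.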